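`O=C[c:3]1o[n:2][c:9](O)[cH:6]1`

Student: What does a formyl group on C3 do to the barrier when this hydroxy-isoxazole folds into its bicyclic isomer?

Tutor: Start with the drawn structures. The formyl member is `O=C[c:3]1o[n:2][c:9](O)[cH:6]1` and the hydrogen member is `O[c:9]1[n:2]o[cH:3][cH:6]1`. Each is a five-membered ring holding one oxygen and one nitrogen side by side, with a hydroxy group on C9. In the step the new bond C3-N2 forms, as the whole equation `O=C[c:3]1o[n:2][c:9](O)[cH:6]1>>O=C[C:3]12O[N:2]1[C:9](O)=[CH:6]2` shows. The product of the hydrogen member is `O[C:9]1=[CH:6][CH:3]2O[N:2]12`, a three-membered ring fused to a four-membered one. The group that is changed stands directly on C3, an atom that takes up a new bond, and the hydroxy group on C9 is common to both compounds.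

Before any number, here is how a forecaster who saw only the structures went about it. The forecaster reasoned that the formyl group conjugates with the ring of the starting compound. It reasoned that this conjugation would be given up as C3 leaves planarity, which should hold the starting compound down against the transition state. The forecaster thought that the formyl group might also make C3 a better place for the nitrogen lone pair to attack, which would work the other way. The forecaster judged that the lost conjugation should weigh more. It therefore expected the hydrogen member to have the lower barrier, and it expected the gap to be small.

A word on conventions: barriers are counted from the minimum at the reactant end of the path; unless something else is named they are given in electronic energy, in the gas phase, at ωB97M-V/def2-TZVP//B3LYP-D3(BJ)/def2-SVP. On the direction, the blind forecast that the hydrogen member would have the lower barrier holds: the barrier in electronic energy above the minimum at the reactant end of the path at ωB97M-V/def2-TZVP//B3LYP-D3(BJ)/def2-SVP in the gas phase for the formyl member, 94.7 kcal/mol, is higher than that for the hydrogen member, 93.1 kcal/mol. Set side by side, the barrier in electronic energy above the minimum at the reactant end of the path at ωB97M-V/def2-TZVP//B3LYP-D3(BJ)/def2-SVP in the gas phase of the formyl member lies 1.6 kcal/mol above that of the hydrogen member. The blind forecast of 2.0 kcal/mol for the gap by which the hydrogen member would lie below the other, both barriers taken in electronic energy above the minimum at the reactant end of the path at ωB97M-V/def2-TZVP//B3LYP-D3(BJ)/def2-SVP in the gas phase, came out 0.4 kcal/mol too large, which counts as a hit.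

Now look at the two transition states, beginning at the atom that bears the changed group. For the terms used, by bond order is meant the Wiberg bond order in the IAO basis, by charge the IAO charge, at B3LYP-D3(BJ)/def2-SVP. At the substituted carbon, the charge on C3 at the transition state of the hydrogen member, 0.33 e, is more negative than that at the transition state of the formyl member, 0.39 e. Its new bonding partner is the next atom to ask about, and there the charge on N2 at the transition state of the hydrogen member, -0.33 e, and that at the transition state of the formyl member, -0.33 e, are about the same. As to the place of the saddle point along the path, the transition state is early in both members. Where does the step end? For the two bicyclic products, the reaction energy in electronic energy between the minima at the two ends of the path at ωB97M-V/def2-TZVP//B3LYP-D3(BJ)/def2-SVP in the gas phase for the hydrogen member, 68.7 kcal/mol, and that for the formyl member, 69.1 kcal/mol, are about the same. Finally, the level of the geometries themselves can be asked for each compound in turn. The formyl compound has a barrier of 99.1 kcal/mol in electronic energy above the minimum at the reactant end of the path at B3LYP-D3(BJ)/def2-SVP in the gas phase for the formyl member. The calculation assigns the other compound a barrier of 96.8 kcal/mol in electronic energy above the minimum at the reactant end of the path at B3LYP-D3(BJ)/def2-SVP in the gas phase for the hydrogen member.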